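Let us put the step on the board and take our time with it: `Clc1ccccc1[C:8]#[N+:5][O-:9].CO[C:6]#[C:7]C>>CO[c:6]1[c:8](-c2ccccc2Cl)[n:5][o:9][c:7]1C`.

The forecaster reasoned straight away that the new five-membered ring should make the step strongly downhill. The forecaster concluded that the transition state should sit well before the midpoint of bond formation, an early, reactant-like structure.

The step drawn here, read from left to right, is a 1,3-dipolar cycloaddition of a nitrile oxide to an alkyne. Partner A is `[O-:9][N+:5]#[C:8]c1ccccc1Cl`, which bears N5, C8 and O9, and partner B is `C[C:7]#[C:6]OC`, which bears C6 and C7.

Let us read the drawing with care. C8 carries the chlorophenyl ring and is joined to N5, and N5 is joined to O9. C6 carries the methoxy group, C7 carries the methyl group, and a triple bond joins C6 and C7. Two bonds form, C8-C6 and O9-C7, and the ring that closes holds C8, N5, O9, C7 and C6.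

Now we follow the forecaster toward a barrier. The forecaster reasoned that the methoxy group on C6 would push electron density onto C7. The forecaster expected the filled orbital of partner B to meet the empty orbital of partner A, with the largest lobe of that empty orbital on C8. The forecaster argued that C7 should be the more nucleophilic carbon, and that pairing C8 with C6 should be an imperfect electronic match. The forecaster judged that the barrier should be somewhat higher for this orientation than for the opposite one. The forecaster assumed that joining two molecules into one would add an entropic cost to the barrier in free energy.

What of the two forming distances? The forecaster thought that the carbon-carbon bond would be the more advanced of the two, with the oxygen end the less reactive terminus. The forecaster reasoned that O9 reaching toward C7 should narrow that difference. The forecaster expected the two distances to be fairly close, with C8-C6 slightly shorter. Both distances should stay long in a reactant-like structure.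

Let us turn to the calculation. It locates a saddle point with a single imaginary frequency of 431i cm-1. There the reacting atoms form a ring of five atoms. Along the path the bonds change in one stage. C8-C6 makes up 68% of the stretching of the two forming bonds in the imaginary mode, and O9-C7 makes up 32% of the stretching of the two forming bonds in the imaginary mode.

We begin with the new carbon-carbon contact, where the optimised structure has a C8-C6 distance of 2.22 Å at the transition state. The forecast of 2.22 Å for C8-C6 is exactly the calculated value and counts as a hit.

On the other side of the ring we find an O9-C7 distance of 2.37 Å. The forecast of 2.30 Å for O9-C7 is 0.07 Å shorter than the calculated value and counts as a hit.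

For scale, we note a C8-C6 distance of 1.44 Å at the product end of the path and an O9-C7 distance of 1.36 Å.

We want to know how far the bonds have come, and for that the charges are IAO charges and the bond orders are of Wiberg's kind, in the IAO basis, at B3LYP-D3(BJ)/def2-SVP. The saddle point carries C8-C6 with a bond order of 0.26 at the transition state and O9-C7 with a bond order of 0.18. Within the partners we find N5-O9 with a bond order of 1.44, C8-N5 with a bond order of 2.07 and C6-C7 with a bond order of 2.44. C8-C6 has made 22% of its change in bond order, and O9-C7 has made 17% of its change in bond order. The two forming bonds have made 19% of their change in bond order on average. The blind forecast that the transition state would be early holds: this is an early transition state.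

Let us go to the energies. The level is B3LYP-D3(BJ)/def2-TZVP//B3LYP-D3(BJ)/def2-SVP in the gas phase, the energies are given in free energy (harmonic, 1 M) and a barrier is counted from the separated molecules, unless something else is named. Between the two ends of the step the calculation has a -59.7 kcal/mol reaction energy at B3LYP-D3(BJ)/def2-TZVP//B3LYP-D3(BJ)/def2-SVP in the gas phase, in free energy (harmonic, 1 M), between the separate, relaxed molecules of the two sides.

What does it cost to bring the partners into their shapes at the saddle point? The electronic distortion energy of partner B at B3LYP-D3(BJ)/def2-SVP in the gas phase, 9.1 kcal/mol, is smaller than that of partner A, 17.4 kcal/mol. The 17.4 kcal/mol of electronic energy to distort partner A, the 9.1 kcal/mol of electronic energy to distort partner B and the electronic interaction energy of -14.5 kcal/mol between them add up to the barrier of 12.0 kcal/mol in electronic energy above the separated molecules at B3LYP-D3(BJ)/def2-SVP in the gas phase.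

We also look at the frontier orbitals of the two partners. The gap from the HOMO of partner B to the LUMO of partner A at B3LYP-D3(BJ)/def2-SVP, 4.4 eV, is smaller than the gap from the HOMO of partner A to the LUMO of partner B at B3LYP-D3(BJ)/def2-SVP, 8.1 eV.

A surrounding continuum comes next. Going from the gas phase to the SMD (solvation model based on density) continuum model of acetonitrile at B3LYP-D3(BJ)/def2-SVP, in electronic energy, raises the barrier, counted from the separated molecules, by 2.4 kcal/mol. Going from the gas phase to the SMD (solvation model based on density) continuum model of toluene at B3LYP-D3(BJ)/def2-SVP, in electronic energy, raises the barrier, counted from the separated molecules, by 1.9 kcal/mol.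

We come at last to the climb in free energy. On the geometries optimised at B3LYP-D3(BJ)/def2-SVP, the saddle point's and those of the minima on both sides, the barrier in free energy (harmonic, 1 M) above the separated molecules in the gas phase comes to 23.4 kcal/mol at B3LYP-D3(BJ)/def2-SVP, 21.5 kcal/mol at B3LYP-D3(BJ)/6-31G(d), 31.5 kcal/mol at M06-2X/def2-TZVP, 27.7 kcal/mol at ωB97M-V/def2-TZVP and 26.4 kcal/mol at B3LYP-D3(BJ)/def2-TZVP. The blind forecast of 24.0 kcal/mol for the barrier in free energy (harmonic, 1 M) above the separated molecules at B3LYP-D3(BJ)/def2-TZVP//B3LYP-D3(BJ)/def2-SVP in the gas phase lies 2.4 kcal/mol under the calculated value. For steps of this kind the more reliable ωB97M-V/def2-TZVP puts the reaction energy about 10 kcal/mol lower than B3LYP-D3(BJ)/def2-TZVP does, which would make it about -70 kcal/mol in free energy for this step.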